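`C[CH:4]=[N+:8]=[N-:7].FC(F)[C:6]#[CH:9]>>C[C@@H:4]1[N:8]=[N:7][CH:9]=[C:6]1C(F)F`

`C[CH:4]=[N+:8]=[N-:7].c1coc([C:6]#[CH:9])n1>>C[C@H:4]1[N:8]=[N:7][CH:9]=[C:6]1c1ncco1`

Each of the two reactions drawn here, read from left to right, is a 1,3-dipolar cycloaddition of a diazo compound to an alkyne.

The single change between the two structures is the group on C6: in the difluoromethyl member it is a difluoromethyl group, a carbon bearing two fluorine atoms and one hydrogen; in the oxazol-2-yl member it is an oxazol-2-yl ring, a five-membered ring of one oxygen, one nitrogen and three carbons, attached through the carbon that lies between oxygen and nitrogen. In both members the diazo compound is diazoethane: C4 carries a methyl group and a hydrogen and is joined to N8, which bears a formal positive charge, and N8 is joined to the terminal N7, which bears a formal negative charge. The alkyne is terminal: C9 carries a hydrogen, and C6 carries the varied group. Two bonds form, C4-C6 and N7-C9. No pair of atoms joined in the reactants comes apart. C4-N8 drops to a single bond, and C6-C9, a triple bond in the alkyne, stands as a double bond in the product. The varied group sits directly on C6, an atom that gains a bond. Each product is a five-membered ring, running C4, N8, N7, C9, C6, with a double bond between N8 and N7.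

The zero of both barriers is the separated molecules; at 1.0 kcal/mol or less a gap counts as too close to call; no structure is optimised anew for either level: the geometries are those of B3LYP-D3(BJ)/def2-SVP; electronic energy and the gas phase hold for every barrier here. At B3LYP-D3(BJ)/def2-SVP the barrier is 6.2 kcal/mol for the difluoromethyl member and 5.2 kcal/mol for the oxazol-2-yl member: the two lie 1.0 kcal/mol apart, too close to call. At B3LYP-D3(BJ)/def2-TZVP the calculation gives 9.2 kcal/mol for the difluoromethyl member and 7.8 kcal/mol for the oxazol-2-yl member; between the two lies a gap of 1.4 kcal/mol, the oxazol-2-yl member being the lower. Set against B3LYP-D3(BJ)/def2-SVP, B3LYP-D3(BJ)/def2-TZVP moves the difluoromethyl member's barrier by +3.0 kcal/mol and the oxazol-2-yl member's by +2.6 kcal/mol; the oxazol-2-yl member's barrier less the difluoromethyl member's makes a gap of -1.0 kcal/mol before the change and of -1.4 kcal/mol after, a move of 0.4 kcal/mol. With 327 pairs of 313 reactions of this class counted, a barrier's move has a median size of 2.4 kcal/mol, a gap's move one of 0.4 kcal/mol, and eight of ten gaps move by no more than 1.0 kcal/mol; of the 226 pairs whose gap is called at B3LYP-D3(BJ)/def2-SVP, the order is kept at B3LYP-D3(BJ)/def2-TZVP by 201, turned round by 1 and too close to call for 24; the count holds this pair too. If a further pair of this class is in question, take the gap at B3LYP-D3(BJ)/def2-SVP as the estimate of the gap at B3LYP-D3(BJ)/def2-TZVP, usually to within 1.0 kcal/mol; the barriers themselves move at least twice as far: 2.4 kcal/mol in the median against 0.4 kcal/mol; these numbers leave aside how near either level comes to the truth. This pair's own move of the gap, 0.4 kcal/mol, lies within the 1.0 kcal/mol of eight in ten; at B3LYP-D3(BJ)/def2-SVP the two are too close to call; at B3LYP-D3(BJ)/def2-TZVP the oxazol-2-yl member has the lower barrier.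

How often such an estimate holds was counted on some computed cases of the class; for further cases it may hold less often.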